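Partner A is `[CH:5]#[N+:8][NH-:2]`, which bears N2, C5 and N8, and partner B is `C/[CH:4]=[CH:9]/C#N`, which bears C4 and C9. The frontier orbitals come into view at the start: the calculation places the HOMO of partner A at -6.5 eV at B3LYP-D3(BJ)/def2-SVP and the LUMO of partner B at -1.4 eV at B3LYP-D3(BJ)/def2-SVP. In the opposite pairing stand the HOMO of partner B at -7.6 eV at B3LYP-D3(BJ)/def2-SVP and the LUMO of partner A at -0.7 eV at B3LYP-D3(BJ)/def2-SVP. Which pairing carries the electron flow? For the two gaps, the gap from the HOMO of partner A to the LUMO of partner B at B3LYP-D3(BJ)/def2-SVP, 5.1 eV, is smaller than the gap from the HOMO of partner B to the LUMO of partner A at B3LYP-D3(BJ)/def2-SVP, 6.9 eV.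

The drawn structures show what has to happen. C5-C4 forms and N2-C9 forms, so a ring of five atoms closes. C4 bears a methyl group and C9 bears a cyano group; C5 is the terminal carbon of its chain and N2 the terminal nitrogen, which holds the formal negative charge. C4-C9 drops to a single bond, and C5-N8 is drawn triple at the start and double in the ring.

How close have the ends come at the saddle point? The optimised structure has 2.21 Å for C5-C4 and 2.48 Å for N2-C9 at the transition state. To say how much bonding these distances hold, a convention is needed: the bond orders are of Wiberg's kind, in the IAO basis and the charges are IAO charges, at B3LYP-D3(BJ)/def2-SVP. With it, the bond order of C5-C4 at the transition state, 0.32, is larger than that of N2-C9, 0.20. Across both contacts, the two forming bonds have made 26% of their change in bond order on average at the transition state, and this is an early transition state. Does charge pass between the molecules at this point? In the computed populations, partner A has given up 0.11 e of charge at the transition state.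

What does the bending of each molecule cost, and what is returned? For the energies, unless something else is named, an energy here is an electronic energy at ωB97X-D/def2-SVP on geometries from B3LYP-D3(BJ)/def2-SVP in the gas phase, and a barrier is counted from the separated molecules. In the decomposition, the 10.6 kcal/mol of electronic energy to distort partner A, the 5.4 kcal/mol of electronic energy to distort partner B and the electronic interaction energy of -13.6 kcal/mol between them add up to the barrier of 2.4 kcal/mol in electronic energy above the separated molecules at B3LYP-D3(BJ)/def2-SVP in the gas phase.

How high is the barrier under the stated convention? The saddle point lies at a barrier of 5.0 kcal/mol in electronic energy above the separated molecules at ωB97X-D/def2-SVP//B3LYP-D3(BJ)/def2-SVP in the gas phase. Where does the step end? The ring is reached with a reaction energy in electronic energy between the separate, relaxed molecules of the two sides at ωB97X-D/def2-SVP//B3LYP-D3(BJ)/def2-SVP in the gas phase that comes to -65.7 kcal/mol.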